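`C1CC1[C:4]#[N+:2][N-:7][CH:6]=[CH2:3]`

Which bonds have to be made and which have to change among C4, N2, N7, C6 and C3 can be read from the reaction as drawn: `C1CC1[C:4]#[N+:2][N-:7][CH:6]=[CH2:3]>>C1CC1[C:4]1=[N:2][N:7]=[CH:6][CH2:3]1`. As drawn, from left to right, this step is a 1,5-electrocyclisation of an N-vinyl nitrile imine. The one bond that forms is C4-C3, and it joins the two ends of an open chain of five atoms. In the reactant that chain runs from C4, which carries a cyclopropyl group and no hydrogen, through a triple bond to N2, on to N7, and from N7 by a single bond to C6, which bears one hydrogen and is doubly bonded to the methylene end C3. N2 carries the formal positive charge and N7 the formal negative charge, and neither nitrogen bears a hydrogen. The other drawn changes are changes of order. C4-N2 goes from the triple bond of the reactant to a double bond. N7-C6 rises to a double bond. C6-C3 drops to a single bond. The nitrogen-nitrogen link is drawn as a single bond on both sides of the arrow. The three-membered ring of the cyclopropyl group stands outside these changes, attached to C4 on both sides, and as drawn the reactant has no other ring. The product is neutral and holds a new five-membered ring of three carbons and two adjacent nitrogens, with two carbon-nitrogen double bonds. Its former methylene end is now a ring methylene between the carbon with the cyclopropyl group and the carbon with the one hydrogen. The geometries come from B3LYP-D3(BJ)/def2-SVP; the barriers, electronic energies in the gas phase, count from the reactant at its lowest located minimum. -3.7 kcal/mol: by so much this step's barrier moves from M06-2X/def2-TZVP, 15.7 kcal/mol, to ωB97M-V/def2-TZVP, 12.0 kcal/mol. Of its class 99 steps are computed alike: for them that move has a median of -4.1 kcal/mol, and eight of ten lie between -5.1 kcal/mol and -3.7 kcal/mol: this step lies at the upper edge of that span. The barrier at M06-2X/def2-TZVP with the class's median added came within 1.0 kcal/mol of the barrier at ωB97M-V/def2-TZVP in eight of ten or more of these steps: allow for as much on a next step of the class. For this step too the sum came within the allowance: 11.6 kcal/mol, 0.4 kcal/mol from its barrier at ωB97M-V/def2-TZVP; with nothing added the two barriers lie 3.7 kcal/mol apart; this step is itself among the 99 steps counted.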